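In the step `COC(=O)c1ccc([CH2:7][C:3][Cl:4])cc1>>COC(=O)c1ccc(/[CH:7]=[CH:3]\[Cl:4])cc1`, H7-C3 has to be made and H7-C7 has to be broken. As drawn, from left to right, this step is a 1,2-shift of hydrogen in a singlet carbene. The reactant is a benzene ring with a methyl ester group on one carbon and, para to it, a two-carbon side chain. The chain starts at C7, a methylene carbon joined to the ring and carrying H7 and a second hydrogen. Its other end is C3, the carbene carbon, drawn with two bonds: one to C7 and one to Cl4. C3 bears no hydrogen in the reactant. The product is a chloroalkene carrying the same aryl group. H7 passes from C7 to C3, which then has three neighbours: C7, Cl4 and the former H7. C7 is left with one hydrogen. C7-C3, drawn single in the reactant, rises to a double bond in the product. That double bond is drawn as the Z isomer: the aryl group on C7 and Cl4 on C3 stand on the same side of it, and the hydrogen on C7 and H7 stand on the other.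

The comparison is of electronic energies in the gas phase; a reaction energy is the difference between the reactant and the product, each at its lowest located minimum; one set of geometries, optimised at B3LYP-D3(BJ)/def2-SVP, serves both levels. At B3LYP-D3(BJ)/def2-SVP this step's reaction energy is -64.4 kcal/mol; at B3LYP-D3(BJ)/def2-TZVP it is -62.2 kcal/mol: the reaction energy shifts by +2.2 kcal/mol. Among the 117 steps counted for this class, the median shift is +1.5 kcal/mol and eight of ten fall between +0.7 kcal/mol and +2.2 kcal/mol; this step is among those counted and lies at the upper end of that span. As to a further step of the class, the class's rule gives its reaction energy at B3LYP-D3(BJ)/def2-TZVP as the one at B3LYP-D3(BJ)/def2-SVP plus 1.5 kcal/mol, allowing 0.8 kcal/mol, as far as that span reaches from the median; the margin tells how well the one level can stand in for the other in this class, not how accurate either is. Worked on this step, -64.4 kcal/mol plus 1.5 kcal/mol makes -62.9 kcal/mol, against -62.2 kcal/mol at B3LYP-D3(BJ)/def2-TZVP; 0.7 kcal/mol apart, inside the margin.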